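At the reactant end of the path two partners stand with no bond yet between them, and each still has the bonds that the left side of the arrow shows. The reaction as drawn is `[CH:8]#[N+:4][NH-:7].c1coc([C:9]#[CH:3])c1>>c1coc(-[c:9]2[cH:8][n:4][nH:7][cH:3]2)c1`. As drawn, from left to right, this step is a 1,3-dipolar cycloaddition of a nitrile imine to an alkyne.

Take the partner `[CH:8]#[N+:4][NH-:7]`. C8 carries one hydrogen and is triple-bonded to N4, which bears the positive charge. N4 is singly bonded to N7, which carries one hydrogen and the negative charge. This chain of three heavy atoms has a carbon at one terminus and a nitrogen at the other. The other partner, `c1coc([C:9]#[CH:3])c1`, has a furan ring of five atoms, one of them oxygen. C9 is attached to this ring and is triple-bonded to C3, the terminal carbon with its one hydrogen.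

Now compare the two sides of the arrow. Two bonds form: C8-C9 and N7-C3. The two ends of the chain thereby join the two alkyne carbons. The ring that closes has five atoms: C9, C8, N4, N7 and C3. C8-N4 and C9-C3 are triple bonds on the left and ring bonds on the right, and N4-N7 stands in that ring as well. The furan ring remains attached at C9 in the drawing.

In the calculation, energies are given in electronic energy at B3LYP-D3(BJ)/def2-SVP in the gas phase and a barrier is counted from the complex of the two partners, unless something else is named, and the bond orders are of Wiberg's kind, in the IAO basis.

Where on the path does the transition state lie? The transition state comes at 23% of the stretch of the path in which the bonds change. Turn to C8-C9 and N7-C3. The point at 23% of the stretch of the path in which the bonds change has an electronic energy at B3LYP-D3(BJ)/def2-SVP in the gas phase of 11.1 kcal/mol above the complex of the two partners, with 2.38 Å for C8-C9 (bond order 0.21), 2.38 Å for N7-C3 (0.21).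

How high is the barrier to that point? The calculation gives an 11.1 kcal/mol barrier above the complex of the two partners, in electronic energy at B3LYP-D3(BJ)/def2-SVP in the gas phase. Right beside it stands an 11.8 kcal/mol barrier above the complex of the two partners, in electronic energy at ωB97M-V/def2-TZVP//B3LYP-D3(BJ)/def2-SVP in the gas phase.

How far have the forming bonds C8-C9 and N7-C3 moved at the transition state? At the transition state the two forming bonds stand, on average, at 16% of their change in bond order; under 40% counts as early and over 60% as late, so it is early; the per cent of the stretch measures something else, the place on the way. The path has a single stage.

Back to C8-C9 and N7-C3, now in the forming ring. The point at 100% of the stretch of the path in which the bonds change has an electronic energy at B3LYP-D3(BJ)/def2-SVP in the gas phase of 91.3 kcal/mol below the complex of the two partners, with 1.47 Å for C8-C9 (bond order 1.22), 1.43 Å for N7-C3 (1.22). The path goes on beyond the point at 100% of that stretch: the energy there is still 13.2 kcal/mol above the minimum at the product end of the path. The calculation finds a reaction energy of -104.5 kcal/mol between the minima at the two ends of the path, in electronic energy at B3LYP-D3(BJ)/def2-SVP in the gas phase.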